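`C[c:6]1[n:9][n:5][n:7](-c2cccc(-c3ccccn3)c2)[n:4]1`

A methyl group sits on C6, the one carbon of the ring, and the ring neighbours of C6 are N4 and N9. An aryl group sits on N7, whose ring neighbours are N4 and N5. That aryl group is a phenyl ring that bears, meta to the bond from N7, a second six-membered ring with one nitrogen, joined through the carbon next to that nitrogen. N4, N5 and N9 carry no substituent. The step as drawn is `C[c:6]1[n:9][n:5][n:7](-c2cccc(-c3ccccn3)c2)[n:4]1>>C[C:6]#[N+:4][N-:7]c1cccc(-c2ccccn2)c1.[N:9]#[N:5]`.

What kind of ring is this? The tetrazole is a five-membered ring of one carbon and four nitrogens, and its aryl group stands on a nitrogen that has a nitrogen on either side.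

Which atoms leave? N5 and N9 are bonded to each other in the ring, and on the product side they stand alone as dinitrogen. Each of them has one other ring bond: N5 to N7, and N9 to C6. C6-N9 breaks, and N7-N5 breaks. These are the two bonds that go, and one molecule becomes two.

What stays behind? C6, N4 and N7 remain as a chain of three atoms, with the methyl group on one end and the aryl group on the other. This chain is the nitrile imine. C6 and N4 are joined by a triple bond as drawn, N4 bears a formal positive charge and N7 a formal negative charge, so the fragment is neutral overall.

And the groups outside the ring? None of the bonds of the methyl group or of the aryl group stands among those that change.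

How high is the barrier to this ring opening?

Energies are electronic, at B3LYP-D3(BJ)/def2-SVP; the barrier is counted from the minimum at the reactant end of the path; each number in a solvent rests on single points at the gas-phase geometries and is set against the gas phase; 0.5 kcal/mol or less counts as about the same. The calculation gives the loss of dinitrogen a barrier of 39.0 kcal/mol in the gas phase. In the conductor-like model acetonitrile raises the barrier by 1.0 kcal/mol and toluene raises it by 0.7 kcal/mol. In SMD acetonitrile raises the barrier by 1.7 kcal/mol and toluene raises it by 1.3 kcal/mol. Between the conductor-like model and SMD the barrier differs most for acetonitrile: by 0.7 kcal/mol, SMD's being the higher.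

Charges are IAO charges. The labelled atoms are C6, N4, N7, N5 and N9, the atoms of the tetrazole ring as drawn: C6-N9 and N7-N5 break, while C6-N4 and N5-N9 are the two bonds whose order changes, each drawn as a triple bond on the product side. At the transition state the labelled atoms bear 0.48 e less charge, signs aside, than at the reactant end of the path. Of every 100 steps computed alike whose labelled atoms bear over 0.10 e less charge, signs aside, at the transition state, acetonitrile in the conductor-like model lowers the barrier in 31, leaves it about the same in 35 and raises it in 34: this step is one of the 34 with the higher barrier; in SMD acetonitrile raises this step's barrier.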